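`CC(=O)N[C@H:5]1C[CH:4]=[CH:8][CH:6]=[CH:1]1`

Start with what hangs on the ring. C5 carries an acetylamino group through its nitrogen, and it also carries the hydrogen H5, which makes C5 the one stereocentre in the drawing: `CC(=O)N[C@H:5]1C[CH:4]=[CH:8][CH:6]=[CH:1]1>>CC(=O)N[C:5]1=[CH:1][CH:6]=[CH:8][CH2:4]C1`.

As drawn, from left to right, this step is a [1,5]-sigmatropic hydrogen shift.

The reactant `CC(=O)N[C@@H:5]1[CH:1]=[CH:6][CH:8]=[CH:4]C1` is a six-membered carbon ring with a diene in it, and it carries no formal charge. The two double bonds of that diene are C8-C4 and C1-C6, and the single bond C6-C8 joins them. C1 bears one hydrogen and stands directly next to C5, at one end of the diene. C4 also bears one hydrogen and stands at the other end. The remaining ring neighbour of C4 is an unlabelled methylene carbon, and that carbon closes the ring back to C5. The acetylamino group is attached to C5 through nitrogen, and none of the bonds inside that group changes. The bonds of the unlabelled methylene carbon stay as drawn too.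

Now the changes. Five carbons form an unbroken stretch around the ring: C5, C1, C6, C8 and C4. H5 sits on one end of this stretch in the reactant and on the other end in the product. The bond H5-C5 breaks, and the bond H5-C4 forms. Along the stretch, C5-C1 rises to a double bond and C6-C8 rises to a double bond. C1-C6 drops to a single bond and C8-C4 drops to a single bond. The ring itself stays six-membered, and reactant and product are isomers.

In the product `CC(=O)N[C:5]1=[CH:1][CH:6]=[CH:8][CH2:4]C1`, the new diene runs from C5 to C8, with the amide nitrogen directly on its end carbon C5. C5 bears no hydrogen and is no stereocentre, and C4 is a methylene carbon with the former H5 as its second hydrogen.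

Both barriers count from the reactant at its lowest located minimum, at B3LYP-D3(BJ)/def2-SVP, with geometries and harmonic frequencies of that level, as an ideal gas at 298.15 K and 1 atm; in this class one molecule passes through the saddle point.

From electronic to Gibbs free energy a barrier adds three changes: zero-point energy, thermal enthalpy, and entropy times minus the temperature.

A correction of -2.5 kcal/mol leads from 41.1 kcal/mol in electronic energy to 38.6 kcal/mol in free energy.

610 reactions of the class are counted: their median correction is -1.9 kcal/mol, and four of five run from -2.9 kcal/mol to -1.1 kcal/mol; here it lies inside that range.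

Taking 1.9 kcal/mol off the electronic barrier of each of these reactions gave the one in free energy to within 1.0 kcal/mol in at least four cases in five: the margin to keep.

41.1 kcal/mol less 1.9 kcal/mol leaves 39.2 kcal/mol; computed: 38.6 kcal/mol; the gap, 0.6 kcal/mol, lies inside the margin.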